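`C[Si:8](C)(c1ccc([N+](=O)[O-])cc1)[CH2:3][C:5]#[N:4]`

Silicon Si8 carries two methyl groups and a para-nitrophenyl ring, and its fourth bond goes to the methylene carbon C3. C3 also carries the cyano group, in which C5 is triple-bonded to N4. The step as drawn is `C[Si:8](C)(c1ccc([N+](=O)[O-])cc1)[CH2:3][C:5]#[N:4]>>C[Si:8](C)(c1ccc([N+](=O)[O-])cc1)[N:4]=[C:5]=[CH2:3]`. The step drawn here, read from left to right, is a 1,3 shift of silicon from carbon to nitrogen in alpha-silyl nitriles. The Si8-C3 bond breaks and the Si8-N4 bond forms. The C3-C5 bond rises to a double bond, and C5-N4 drops to a double bond. Silicon ends on N4, at one end of a cumulated chain with a methylene group at the other end.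

The forecaster pictured a concerted shift with silicon sitting between C3 and N4. The forecaster reasoned that silicon would tolerate the extra coordination there and would form strong bonds to nitrogen. It expected a cost from bending the migrating group out of the line of the nitrile. It reasoned that the para-nitrophenyl group would make silicon more electrophilic and would ease the barrier. The forecaster judged the new silicon-nitrogen bond to be stronger than the silicon-carbon bond it replaced. It expected the ketenimine to cost more than the nitrile and the saturated carbon. It concluded that the product would lie above the reactant.

An energy scale is needed from here on. The level is ωB97M-V/def2-TZVP//B3LYP-D3(BJ)/def2-SVP in the gas phase, the energies are given in electronic energy and a barrier is counted from the reactant at its lowest located minimum, unless something else is named. The calculation finds a barrier of 52.5 kcal/mol at ωB97M-V/def2-TZVP//B3LYP-D3(BJ)/def2-SVP in the gas phase, in electronic energy, above the reactant at its lowest located minimum. The blind forecast of 34.0 kcal/mol for the barrier in electronic energy above the reactant at its lowest located minimum at ωB97M-V/def2-TZVP//B3LYP-D3(BJ)/def2-SVP in the gas phase proved 18.5 kcal/mol too low.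

The same saddle point can also be counted from another zero. A second starting point gives a barrier of 52.1 kcal/mol at ωB97M-V/def2-TZVP//B3LYP-D3(BJ)/def2-SVP in the gas phase, in electronic energy, above the minimum at the reactant end of the path.

Other levels on the same geometries come next. On the geometries optimised at B3LYP-D3(BJ)/def2-SVP, the saddle point's and those of the minima on both sides, the barrier in electronic energy above the reactant at its lowest located minimum in the gas phase comes to 55.0 kcal/mol at B3LYP-D3(BJ)/def2-SVP, 53.9 kcal/mol at B3LYP-D3(BJ)/6-31G(d), 54.2 kcal/mol at M06-2X/6-311+G(d,p), 57.9 kcal/mol at ωB97X-D/def2-SVP and 52.5 kcal/mol at ωB97M-V/def2-TZVP. Change by change, in electronic energy in the gas phase, the change from B3LYP-D3(BJ)/def2-SVP to B3LYP-D3(BJ)/6-31G(d)//B3LYP-D3(BJ)/def2-SVP lowers the barrier, counted from the reactant at its lowest located minimum, by 1.1 kcal/mol. Next, in electronic energy in the gas phase, the change from B3LYP-D3(BJ)/def2-SVP to M06-2X/6-311+G(d,p)//B3LYP-D3(BJ)/def2-SVP moves the barrier, counted from the reactant at its lowest located minimum, by 0.8 kcal/mol: the two values count as about the same. In the remaining comparison, in electronic energy in the gas phase, the change from B3LYP-D3(BJ)/def2-SVP to ωB97X-D/def2-SVP//B3LYP-D3(BJ)/def2-SVP raises the barrier, counted from the reactant at its lowest located minimum, by 2.9 kcal/mol.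

Continuum media enter at the end of this survey. The barrier, counted from the reactant at its lowest located minimum, rises by 1.2 kcal/mol on the way from the gas phase into a conductor-like polarizable continuum model of toluene, at B3LYP-D3(BJ)/def2-SVP, in electronic energy. With the second toluene model, the barrier, counted from the reactant at its lowest located minimum, moves by 1.0 kcal/mol on the way from the gas phase into the SMD (solvation model based on density) continuum model of toluene, at B3LYP-D3(BJ)/def2-SVP, in electronic energy: the two values count as about the same. Acetonitrile supplies the remaining pair: the barrier, counted from the reactant at its lowest located minimum, rises by 2.2 kcal/mol on the way from the gas phase into a conductor-like polarizable continuum model of acetonitrile, at B3LYP-D3(BJ)/def2-SVP, in electronic energy, and the barrier, counted from the reactant at its lowest located minimum, rises by 2.1 kcal/mol on the way from the gas phase into the SMD (solvation model based on density) continuum model of acetonitrile, at B3LYP-D3(BJ)/def2-SVP, in electronic energy.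

The path ends at the silylated ketenimine. The calculation records an 8.5 kcal/mol reaction energy at ωB97M-V/def2-TZVP//B3LYP-D3(BJ)/def2-SVP in the gas phase, in electronic energy, between the minima at the two ends of the path. The same path shows a 6.9 kcal/mol reaction energy at B3LYP-D3(BJ)/def2-SVP in the gas phase, in electronic energy, between the minima at the two ends of the path. The step has an 8.9 kcal/mol reaction energy at ωB97M-V/def2-TZVP//B3LYP-D3(BJ)/def2-SVP in the gas phase, in electronic energy, between the reactant and the product, each at its lowest located minimum. The blind forecast of 5.0 kcal/mol for the reaction energy in electronic energy between the reactant and the product, each at its lowest located minimum at ωB97M-V/def2-TZVP//B3LYP-D3(BJ)/def2-SVP in the gas phase proved 3.9 kcal/mol too low.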